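Which bonds are broken and made in `O=[S@:9]1[CH2:1][CH:2]=[CH:5][C@@H:3](c2ccc(Cl)cc2)[O:4]1>>O=[S:9]=[O:4].Clc1ccc(/[CH:3]=[CH:5]/[CH:2]=[CH2:1])cc1`, and what stands at the reacting atoms?

The bonds that have to break are C1-S9 and C3-O4, and the drawing joins no two atoms that were apart on the reactant side. The step drawn here, read from left to right, is a retro-hetero-Diels-Alder loss of sulfur dioxide from a sultine to a diene.

The sultine on the left is a six-membered ring running S9, C1, C2, C5, C3, O4 and back to S9. S9 carries a second oxygen, doubly bonded and outside the ring. C1 is a methylene carbon. C2 and C5 are joined by the ring's double bond, and each bears one hydrogen. C3 bears one hydrogen and a para-chlorophenyl group, and it is a stereocentre, as is S9. On the right stand two separate molecules. One is sulfur dioxide, made of S9, O4 and the oxygen that stood outside the ring, and there O4-S9 rises to a double bond. The other is an open-chain diene with its carbons in the row C1, C2, C5, C3. C1-C2 rises to a double bond, C5-C3 rises to a double bond drawn trans, and C2-C5 drops to a single bond.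

The geometries come from B3LYP-D3(BJ)/def2-SVP and stay the same at both levels; the comparison is of electronic energies in the gas phase; by reaction energy is meant the difference between the separate, relaxed molecules of the two sides. This step's reaction energy reads 6.4 kcal/mol at M06-2X/def2-TZVP and 5.5 kcal/mol at ωB97M-V/def2-TZVP; that is a shift of -0.9 kcal/mol. For this class (326 counted steps), the shift has a median of -2.0 kcal/mol, eight of ten from -2.5 kcal/mol to -1.1 kcal/mol; among those counted, this step lies over that span. As to a further step of the class, take 2.0 kcal/mol off the value at M06-2X/def2-TZVP, and the result estimates its reaction energy at ωB97M-V/def2-TZVP, allowing 0.9 kcal/mol, that span's farthest reach from its median; such a margin covers the move from one level to the other and says nothing of the error left at the second. Applied to this step, the rule turns 6.4 kcal/mol into 4.4 kcal/mol (less 2.0 kcal/mol); at ωB97M-V/def2-TZVP the calculation gives 5.5 kcal/mol; 1.1 kcal/mol apart, outside the margin.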